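What is the barrier of the step `c1ccc2c(c1)CN(C([C@@H]([N:2](C)C)CC(C)(C)C)=O)[C@H](C(N)=O)C2.c1c(ccc(c1)[CH2:1][Br:3])F>>[N+:2](C)([C@@H](CC(C)(C)C)C(=O)N1[C@H](C(N)=O)Cc2c(cccc2)C1)(C)[CH2:1]c1ccc(cc1)F.[Br-:3]`, and how long are N2-C1 and C1-Br3 at its transition state?

The forecaster could see the structures, the bonds that change, the level, the medium and what was asked; it could see no number of the calculation. The drawing shows a halide displacement at carbon by a tertiary amine. N2 of the substrate bonds to C1 of the fluorobenzyl bromide, and C1-Br3 breaks.

The forecaster reasoned that two neutral partners would become a charge-separated ion pair. It argued that nothing around the partners would ease this separation, which should cost energy. The benzylic position should lower the barrier, because the ring would conjugate with C1 in the transition structure. Bromide was expected to leave readily, and the amine was thought to be a fairly strong donor. The forecaster expected the groups around N2 to hinder the approach to C1; that should raise the barrier. The forecaster thought the primary amide might reach the departing bromide and offset part of the cost of separating the charges. It also reasoned that contacts in the reactants might be lost at the saddle point. The forecaster guessed one barrier from the balance of these effects. The forecaster expected N2-C1 at the saddle point to stay longer than the final bond, because the benzylic carbon and the hindered approach should both keep the nucleophile back. C1-Br3 was expected to be stretched well beyond its length in the reactant.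

The origin of both geometries and energies is OrbMol v2, a neural network potential. Numbers mean gas-phase electronic energy, counted from the two partners' complex, where nothing else is named. This step has a barrier that comes to 23.6 kcal/mol. The blind forecast of 19.0 kcal/mol for the barrier ended up 4.6 kcal/mol too low. The barrier belongs to one starting conformer.

How far have the two bonds changed at the saddle point? GFN2-xTB yielded charges and Wiberg bond orders. The saddle point carries a bond order of 0.32 for N2-C1 in the transition structure and a bond order of 0.46 for C1-Br3. The substrate has given up charge at the saddle point, and the fluorobenzyl bromide has taken up charge at the saddle point.

Now the lengths. On the forming bond, the optimised geometries give N2-C1 measuring 1.53 Å at the end of the path and N2-C1 at 2.05 Å in the transition state. The forecast of 2.12 Å for N2-C1 proved 0.07 Å too long. On the breaking bond, they give C1-Br3 at 1.96 Å at the start of the path and C1-Br3 at 2.57 Å at the transition state. The forecast of 2.55 Å for C1-Br3 proved 0.02 Å too short. The potential was fitted to ωB97M-V/def2-TZVPD.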